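In `CC[C@H:9]([CH:1]=[CH2:7])[S:6][C:4]#[N:5]>>CC/[CH:9]=[CH:1]\[CH2:7][N:5]=[C:4]=[S:6]`, C9 carries an ethyl group, one hydrogen, the sulfur S6 and a vinyl group made up of C1 and the terminal methylene C7. As drawn, from left to right, this step is a [3,3]-sigmatropic rearrangement of an allylic cyanate or thiocyanate to an isocyanate or isothiocyanate. The reactant is an allylic thiocyanate: S6 links the stereocentre C9 to C4, and C4 is triple-bonded to N5, while C1 and C7 share a double bond. The product is an allylic isothiocyanate, with its nitrogen N5 on the methylene C7. N5-C7 is the new bond on the product side, and S6-C9 is gone. C1-C7 drops to a single bond and C9-C1 rises to a double bond, across which the ethyl group and the methylene C7 are drawn cis. C4-S6 rises to a double bond, and N5-C4 drops from a triple to a double bond. The reacting atoms form a ring of six atoms at the transition state. The geometries come from B3LYP-D3(BJ)/def2-SVP and stay the same at both levels; all energies are electronic energies in the gas phase; a reaction energy is the difference between the reactant and the product, each at its lowest located minimum. For this step the calculation gives a reaction energy of -11.4 kcal/mol at B3LYP-D3(BJ)/def2-SVP and of -3.1 kcal/mol at ωB97M-V/def2-TZVP, a shift of +8.3 kcal/mol. Among the 378 steps counted for this class, the median shift is +5.6 kcal/mol and eight of ten fall between +2.3 kcal/mol and +8.8 kcal/mol; this step, one of those counted, lies inside that span. On a further step of the class, add 5.6 kcal/mol to the value at B3LYP-D3(BJ)/def2-SVP, and the result estimates that step's reaction energy at ωB97M-V/def2-TZVP; 3.3 kcal/mol is the margin (how far that span reaches from its median); it is the shift's spread that the margin measures: how near either level comes to the true value is another matter. This step by the rule: -11.4 kcal/mol plus 5.6 kcal/mol comes to -5.8 kcal/mol; the value computed at ωB97M-V/def2-TZVP is -3.1 kcal/mol, 2.7 kcal/mol away, inside the margin.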